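What happens to this molecule in this step, and how high is the barrier: `C[CH:5]([CH3:6])[S@@+:1](C)[CH-:8]C1OCCO1>>C[CH:5]=[CH2:6].C[S:1][CH2:8]C1OCCO1`?

The forecaster thought straight away that C8 should be a fairly strong internal base. Let us read the drawing with that thought in mind. C8 carries the negative charge, and it sits on S1, which carries the positive charge. C8 also bears the dioxolane ring. S1 bears a methyl group and C5, the middle carbon of the isopropyl group. C6 is one of the two outer carbons of that group, and H6 is one of its hydrogens. The drawn change is plain enough: H6-C8 forms, H6-C6 breaks and C5-S1 breaks, while C6-C5 rises to a double bond. Sulfur keeps C8 and its methyl group, and the two products are `C=CC` and `CSCC1OCCO1`.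

The step drawn here, read from left to right, is an alpha',beta elimination of a free sulfonium ylide over five centres, the ylide carbon taking the beta hydrogen, giving an alkene and a sulfide.

Now for the reasoning that came before any number. The forecaster pictured H6 reaching C8 through a cyclic arrangement of S1, C5, C6, H6 and C8. It judged that this arrangement would be somewhat awkward for a linear proton transfer, and it reasoned that this should keep the barrier from being very small. The forecaster reasoned that separated charges with nothing around them would place the reactant high in energy, and that this should keep the barrier in check. It guessed a figure for the barrier from these two thoughts. The forecaster expected the proton transfer and the sulfur-carbon cleavage to be coupled, with both partly advanced. It concluded that the transition state would be central. It also guessed a length for C5-S1 and a length for H6-C6 at that point.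

Let us take these questions one at a time, and begin with the energy. What follows is free energy (low modes after Grimme, 1 atm) at ωB97M-V/def2-TZVP on geometries from B3LYP-D3(BJ)/def2-SVP in the gas phase, with each barrier counted from the reactant at its lowest located minimum, wherever nothing else is named. For the step as a whole, the calculation gives a -35.5 kcal/mol reaction energy between the separate, relaxed molecules of the two sides, in free energy (low modes after Grimme, 1 atm) at ωB97M-V/def2-TZVP//B3LYP-D3(BJ)/def2-SVP in the gas phase. The way there leads over a 22.3 kcal/mol barrier above the reactant at its lowest located minimum, in free energy (low modes after Grimme, 1 atm) at ωB97M-V/def2-TZVP//B3LYP-D3(BJ)/def2-SVP in the gas phase. The blind forecast of 19.0 kcal/mol for the barrier in free energy (low modes after Grimme, 1 atm) above the reactant at its lowest located minimum at ωB97M-V/def2-TZVP//B3LYP-D3(BJ)/def2-SVP in the gas phase proved 3.3 kcal/mol too low.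

Next, the shape of the path and the motion at its top. The path has a single stage, and the saddle point has a single imaginary frequency of 562i cm-1. H6-C8 makes up 67% of the stretching of the three forming and breaking bonds in the imaginary mode, H6-C6 makes up 28% of the stretching of the three forming and breaking bonds in the imaginary mode and C5-S1 makes up 4% of the stretching of the three forming and breaking bonds in the imaginary mode.

Let us now walk through the lengths, bond by bond. Take the bond that holds the moving hydrogen at the start. The path opens with H6-C6 at 1.10 Å at the reactant end of the path and then shows H6-C6 at 1.24 Å at the transition state. The forecast of 1.32 Å for H6-C6 proved 0.08 Å too long, which counts as a hit.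

The bond to sulfur is the next one to look at. Here the optimised structures give C5-S1 at 1.90 Å at the reactant end of the path and then C5-S1 at 2.40 Å at the transition state. The forecast of 2.25 Å for C5-S1 proved 0.15 Å too short, which counts as a hit. As for the carbon that receives the hydrogen, the path shows H6-C8 at 1.63 Å and then H6-C8 at 1.10 Å at the product end of the path.

That leaves the question of how far each bond has come. The bond orders are of Wiberg's kind, in the IAO basis and the charges are IAO charges, at B3LYP-D3(BJ)/def2-SVP. The computed structure carries an H6-C8 bond order of 0.29 at the transition state, an H6-C6 bond order of 0.64 and a C5-S1 bond order of 0.40. The carbon-carbon bond of the coming alkene shows a C6-C5 bond order of 1.28.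

The charges can be read beside these. S1 starts with a charge of 0.71 e on S1 at the reactant end of the path and arrives at a charge of 0.40 e on S1 at the transition state. C8 starts with a charge of -0.65 e on C8 at the reactant end of the path and arrives at a charge of -0.47 e on C8 at the transition state.

Now put each bond on its own scale, from its start to its end. H6-C8 stands at 31% of its change in bond order, and H6-C6 stands at 34% of its change in bond order. C5-S1 stands at 50% of its change in bond order. C5-S1 is further along than H6-C6 at the transition state, and along the path H6-C6 and H6-C8 change together. The computed structure has a synchronicity of 0.85 at the transition state. The three forming and breaking bonds have made 38% of their change in bond order on average at the transition state. The blind forecast that the transition state would be central does not hold: this is an early transition state.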